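Start with what is drawn. The reactant `C[C:4](C)=[N:1]/[C:6](N)=[N:3]/N` is an open chain in which C4, N1, C6 and N3 follow one another. C4 carries two methyl groups and is double-bonded to N1. C6 carries an amino group, is singly bonded to N1 and doubly bonded to N3. N3 bears an amino group of its own. In the product `C[C:4]1(C)[N:1]=[C:6](N)[N:3]1N` these four atoms make up a four-membered ring. To get there, C4-N3 forms. C4-N1 drops to a single bond, C6-N1 rises to a double bond, and C6-N3 drops to a single bond. Nothing is cut; the ring closes and the double bonds shift around it.

What would one expect from these structures alone? The forecaster reasoned that closing such a small ring is costly and that the conjugation of the open chain would be given up. It reasoned that the two chain ends would have to twist strongly to come within bonding distance. The forecaster thought the two methyl groups would make C4 a poor partner for attack by N3. The amino group on N3 was expected to help only somewhat. The forecaster argued that the amino group on C6 would stabilise the open chain, and mistakenly held that this help would largely be given up in the ring, where that group is in fact still conjugated with a double bond. It therefore expected a high barrier. The forecaster judged that the product should lie well above the reactant, so it expected a late transition state with the ring almost closed. With a single new bond and a double-bond shift going along with it, the forecaster expected one stage and no intermediate.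

Now to the path itself, from the open chain toward the ring. Two conventions are needed: what follows is electronic energy at B3LYP-D3(BJ)/def2-SVP in the gas phase wherever nothing else is named, with each barrier counted from the minimum at the reactant end of the path, and by bond order is meant the Wiberg bond order in the IAO basis. The thing to watch is the gap between the two chain ends, C4 and N3. On the way up, 24% into the stretch of the path in which the bonds change, the electronic energy at B3LYP-D3(BJ)/def2-SVP in the gas phase stands at 26.5 kcal/mol above the minimum at the reactant end of the path; C4-N3 is 2.27 Å long (bond order 0.21).

How high is the top? The calculation gives a barrier of 30.2 kcal/mol in electronic energy above the minimum at the reactant end of the path at B3LYP-D3(BJ)/def2-SVP in the gas phase. Energies on the same geometries give a barrier of 29.7 kcal/mol in electronic energy above the minimum at the reactant end of the path at ωB97M-V/def2-TZVP//B3LYP-D3(BJ)/def2-SVP in the gas phase. On the height: the blind forecast of 38.0 kcal/mol for the barrier in electronic energy above the minimum at the reactant end of the path at B3LYP-D3(BJ)/def2-SVP in the gas phase came out 7.8 kcal/mol too high.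

Where along the bond changes does that top sit? According to the calculation, the transition state lies at 49% of the stretch of the path in which the bonds change. On its position: the blind forecast that the transition state would be late does not hold: judged by how far the bond changes have come, the transition state is central.

Beyond the top, look again at the same two atoms as the ring closes. There, 73% into the stretch of the path in which the bonds change, the electronic energy at B3LYP-D3(BJ)/def2-SVP in the gas phase stands at 25.8 kcal/mol above the minimum at the reactant end of the path; C4-N3 is 1.81 Å long (bond order 0.68).

As for the course of the path, the blind forecast that the path would run in one stage holds: along the path the bonds change in one stage.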